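`CC(=O)Oc1cccc([C:8]#[N+:3][S-:1])c1.Cl[C:7]#[CH:4]`

Start with what is attached at the reacting atoms. On the nitrile sulfide, C8 carries a benzene ring, and that ring has an acetoxy group meta to C8. On the alkyne, C7 carries a chlorine atom and C4 a hydrogen atom. Drawn out, the reaction is `CC(=O)Oc1cccc([C:8]#[N+:3][S-:1])c1.Cl[C:7]#[CH:4]>>CC(=O)Oc1cccc(-[c:8]2[n:3][s:1][c:7](Cl)[cH:4]2)c1`.

As drawn, from left to right, this step is a 1,3-dipolar cycloaddition of a nitrile sulfide to an alkyne.

The molecule on the left with the benzene ring is an aryl nitrile sulfide: C8 is triple-bonded to N3, which is singly bonded to S1, with a formal plus charge on N3 and a formal minus charge on S1. Its partner is chloroacetylene, a two-carbon alkyne with its triple bond between C4 and C7. On the right stands one neutral molecule, an isothiazole, a five-membered ring of sulfur, nitrogen and three carbons. Two bonds form. C8-C4 joins the carbon bearing the benzene ring to the alkyne carbon bearing hydrogen, and S1-C7 joins sulfur to the alkyne carbon bearing chlorine. No atom leaves, and no bond is drawn as broken. The formal charges on N3 and S1 are absent from the product. C8-N3 and C4-C7, each drawn triple on the left, are bonds of the ring on the right. As drawn, the chlorine stands on the ring carbon bonded to sulfur, and the benzene ring stands on the ring carbon bonded to nitrogen.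

Electronic energies in the gas phase are used throughout; one set of geometries, optimised at B3LYP-D3(BJ)/def2-SVP, serves both levels; reaction energies are differences between the separate, relaxed molecules of the two sides. The reaction energy of this step is -85.0 kcal/mol at B3LYP-D3(BJ)/def2-SVP, -90.5 kcal/mol at ωB97M-V/def2-TZVP, a shift of -5.5 kcal/mol. In this class, with 396 steps counted, the same change of level shifts the reaction energy by -6.5 kcal/mol in the median, by -8.3 kcal/mol to -4.7 kcal/mol in eight of ten; this step is among those counted and lies inside that span. For a further step in this class, its reaction energy at B3LYP-D3(BJ)/def2-SVP less 6.5 kcal/mol stands for the one at ωB97M-V/def2-TZVP, allowing 1.8 kcal/mol, that span's farthest reach from its median; that margin is on the change of level alone. Worked on this step, -85.0 kcal/mol less 6.5 kcal/mol makes -91.5 kcal/mol; at ωB97M-V/def2-TZVP the calculation gives -90.5 kcal/mol; the two values lie 1.0 kcal/mol apart, inside the margin.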